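In `C[CH:7](O)C[CH:4]1C[O:9]1>>C[C:7]1(O)C[CH:4]1C[OH:9]`, C4-C7 and O9-H7 form, and C7-H7 and C4-O9 break. A carbon-carbon bond forms, a hydrogen-oxygen bond forms, a carbon-hydrogen bond breaks and a carbon-oxygen bond breaks: this step and the other members of its class, steps that start from one molecule, taken from two public data sets and computed anew, share this pattern of bonds. Of a structure only the changing bonds, and which of them have an atom in common, decide on membership; 10 non-hydrogen atoms is the largest member's size. The reactant `C[CH:7](O)C[CH:4]1C[O:9]1` is a secondary alcohol that carries an epoxide at the end of its chain. C7 is the alcohol carbon: it bears a methyl group, a hydroxyl group, H7 and a methylene group, and that methylene group links it to C4. C4 belongs to the epoxide, a three-membered ring completed by O9 and an unlabelled methylene group; outside the ring, C4 bears one hydrogen and the linking methylene group. O9 carries no hydrogen in the reactant, and along the chain it stands three bonds from C7, by way of the linking methylene group and C4. At the saddle point the reacting atoms C4, C7, H7 and O9 form a ring of four atoms. What is new in the product `C[C:7]1(O)C[CH:4]1C[OH:9]` is a cyclopropane ring made of C4, C7 and the linking methylene group. C7 now bears the methyl and hydroxyl groups outside that ring, and C4 bears one hydrogen and a hydroxymethyl group, whose oxygen O9 carries the former H7. Both barriers are electronic energies in the gas phase, counted from the minimum at the reactant end of the path, on geometries from B3LYP-D3(BJ)/def2-SVP. This step's barrier reads 71.8 kcal/mol at B3LYP-D3(BJ)/def2-SVP and 73.8 kcal/mol at ωB97M-V/def2-TZVP, a move by +2.0 kcal/mol. The 37 steps of its class computed alike show +2.1 kcal/mol in the median for that change, eight of ten between +0.9 kcal/mol and +3.9 kcal/mol: this step lies inside that span. What carries over to a next step computed alike is the barrier at B3LYP-D3(BJ)/def2-SVP plus the class's median, with an allowance of 1.8 kcal/mol, as an estimate of the barrier at ωB97M-V/def2-TZVP: the sum lay that near in eight of ten or more of the steps counted. With nothing added this step's barriers at B3LYP-D3(BJ)/def2-SVP and at ωB97M-V/def2-TZVP lie 2.0 kcal/mol apart; once the median is added the distance is 0.1 kcal/mol (the sum: 73.9 kcal/mol): within the allowance. This step is itself among the 37 steps counted.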